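The reactant of `C[N:1](C)[CH2:7][N:9]=[C:5]=O>>C[N:1](C)[C:5](=O)[N:9]=[CH2:7]` carries two methyl groups on N1, a tertiary amine nitrogen. C7, a methylene carbon, links N1 to N9 of an isocyanate group, and the carbon of that group, C5, bears a double bond to N9 and a double bond to oxygen. The steps of one class all share one pattern of changing bonds between the same elements; in this step a carbon-nitrogen bond forms, a carbon-nitrogen bond breaks, a carbon-nitrogen single bond becomes a double bond and a carbon-nitrogen double bond becomes a single bond; the members are steps that start from one molecule, taken from a public data set and computed anew. In the steps of one class the same bonds change and the same ones share an atom; the members have at most 10 non-hydrogen atoms.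

Which bonds change? N1 and C5 stand three bonds apart along the chain through C7 and N9. The N1-C5 bond forms and the C7-N1 bond breaks, so the dimethylamino group passes from C7 to C5. The N9-C5 bond drops to a single bond, and the C7-N9 bond rises to a double bond. Both sides of the arrow hold the same atoms, so the step is an isomerisation of one molecule.

What shape do the reacting atoms take at the saddle point? There N1, C7, N9 and C5 form a ring of four atoms.

What is new in the product? C5 is now a carbonyl carbon bearing the dimethylamino group and N9. N9 is now the nitrogen of an imine whose carbon, C7, is a methylene end.

Geometries from B3LYP-D3(BJ)/def2-SVP; on them electronic energies in the gas phase, barriers from the minimum at the reactant end of the path.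

-0.7 kcal/mol: by so much this step's barrier moves from B3LYP/def2-SVP, 47.9 kcal/mol, to B3LYP-D3(BJ)/def2-SVP, 47.2 kcal/mol. Among the 116 steps of its class computed alike the median move is -0.7 kcal/mol; between -2.3 kcal/mol and 0.0 kcal/mol lie eight of ten: this step lies inside that span. Here the allowance outweighs the class's median move, -0.7 kcal/mol; for a next step of this class computed alike, add the class's median to its barrier at B3LYP/def2-SVP and allow 1.6 kcal/mol either way for the barrier at B3LYP-D3(BJ)/def2-SVP: eight of ten or more of the counted steps lay inside. With nothing added this step's barriers at B3LYP/def2-SVP and at B3LYP-D3(BJ)/def2-SVP lie 0.7 kcal/mol apart; once the median is added the distance is 0.0 kcal/mol (the sum: 47.2 kcal/mol): within the allowance. The 116 steps counted include this step.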